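We start with the ring of five atoms in which the bonds change, and we read it off the reaction: `CC(C)[C:9]#[N+:7][O-:5].CO[C:8]#[C:6]C>>CO[c:8]1[o:5][n:7][c:9](C(C)C)[c:6]1C`. Going around, the ring runs O5, N7, C9, C6, C8. On the left stands a chain of three atoms, C9, N7 and O5. C9 carries the isopropyl group, N7 bears a formal positive charge and O5 a formal negative one. Beside it stands the alkyne, with the methoxy group on C8 and the methyl group on C6. Now we bring the two ends of the chain to the two ends of the alkyne. Two bonds form, C9-C6 and O5-C8, and the ring closes. The step drawn here, read from left to right, is a 1,3-dipolar cycloaddition of a nitrile oxide to an alkyne.

How high is the saddle point between these structures? From which starting point do we count it? How far does the number move when we change the method, and when we surround the molecules with a continuum? We leave all of that open and take the questions one at a time.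

We need a convention for the energies: unless something else is named, an energy here is an electronic energy at ωB97M-V/def2-TZVP on geometries from B3LYP-D3(BJ)/def2-SVP in the gas phase and a barrier is counted from the separated molecules. On that footing the step has a 15.4 kcal/mol barrier above the separated molecules, in electronic energy at ωB97M-V/def2-TZVP//B3LYP-D3(BJ)/def2-SVP in the gas phase.

Now the starting point. Two partners can stand apart, or they can sit together in the complex that they form. Start the count at that complex, and the same saddle point carries a 21.4 kcal/mol barrier above the complex of the two partners, in electronic energy at ωB97M-V/def2-TZVP//B3LYP-D3(BJ)/def2-SVP in the gas phase. How far apart do the two zeros lie on the geometry's own method? Counted from the complex of the two partners the barrier in electronic energy at B3LYP-D3(BJ)/def2-SVP in the gas phase is 8.1 kcal/mol higher than counted from the separated molecules. One caution: in a basis of this size each partner borrows the other's basis functions once the two are close, which lowers the complex and the transition state by a few kcal/mol against the separated molecules (basis-set superposition).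

Next we keep the structures as they are and change only the method for the energy. What does each one give? On the geometries optimised at B3LYP-D3(BJ)/def2-SVP, the saddle point's and those of the minima on both sides, the barrier in electronic energy above the separated molecules in the gas phase comes to 10.4 kcal/mol at B3LYP-D3(BJ)/def2-SVP, 8.9 kcal/mol at B3LYP-D3(BJ)/6-31G(d), 13.2 kcal/mol at B3LYP-D3(BJ)/def2-TZVP, 17.3 kcal/mol at ωB97X-D/def2-TZVP and 15.4 kcal/mol at ωB97M-V/def2-TZVP.

We can also write each of these as a shift from the starting method. Going from B3LYP-D3(BJ)/def2-SVP to B3LYP-D3(BJ)/6-31G(d)//B3LYP-D3(BJ)/def2-SVP, in electronic energy in the gas phase, lowers the barrier, counted from the separated molecules, by 1.5 kcal/mol. Then, going from B3LYP-D3(BJ)/def2-SVP to B3LYP-D3(BJ)/def2-TZVP//B3LYP-D3(BJ)/def2-SVP, in electronic energy in the gas phase, raises the barrier, counted from the separated molecules, by 2.8 kcal/mol. And on the next line, going from B3LYP-D3(BJ)/def2-SVP to ωB97X-D/def2-TZVP//B3LYP-D3(BJ)/def2-SVP, in electronic energy in the gas phase, raises the barrier, counted from the separated molecules, by 6.9 kcal/mol.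

Last come the surroundings. What happens to the barrier inside a continuum? At B3LYP-D3(BJ)/def2-SVP, in electronic energy, a conductor-like polarizable continuum model of acetonitrile in place of the gas phase raises the barrier, counted from the separated molecules, by 2.3 kcal/mol, and at B3LYP-D3(BJ)/def2-SVP, in electronic energy, the SMD (solvation model based on density) continuum model of acetonitrile in place of the gas phase raises the barrier, counted from the separated molecules, by 2.6 kcal/mol. Next to that, at B3LYP-D3(BJ)/def2-SVP, in electronic energy, a conductor-like polarizable continuum model of toluene in place of the gas phase raises the barrier, counted from the separated molecules, by 1.3 kcal/mol, and at B3LYP-D3(BJ)/def2-SVP, in electronic energy, the SMD (solvation model based on density) continuum model of toluene in place of the gas phase raises the barrier, counted from the separated molecules, by 2.4 kcal/mol.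

Where does the step lead? It leads to `COc1onc(C(C)C)c1C`, with the ring closed. The path has a reaction energy that comes to -80.8 kcal/mol between the minima at the two ends of the path, in electronic energy at B3LYP-D3(BJ)/def2-SVP in the gas phase. It also has a reaction energy that comes to -86.8 kcal/mol between the minima at the two ends of the path, in electronic energy at ωB97M-V/def2-TZVP//B3LYP-D3(BJ)/def2-SVP in the gas phase.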